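`C1N(C)C[CH2:6][N:3]([C:2](=[O:7])[c:5]2sc(n[c:4]2C)-c2c3c(cccc3)ccc2)[CH2:1]1`

Start with the rings. A piperazine ring with a methyl on its far nitrogen holds N3, and N3 bonds to the carbonyl carbon C2. C2 bonds in turn to C5 of a thiazole ring, which carries a methyl on C4 and a naphthyl group on the carbon between its sulfur and its nitrogen. Here is the drawing: `C1N(C)C[CH2:6][N:3]([C:2](=[O:7])[c:5]2sc(n[c:4]2C)-c2c3c(cccc3)ccc2)[CH2:1]1`. How much energy does it take to turn C2-N3? That is the moving part, with O7 on C2 and the ring carbons C1 and C6 on N3. The motion is a turn about the carbon-nitrogen bond in a tertiary amide. A forecast was made from the drawing alone, and the calculation came after it. OrbMol v2 (a neural network potential) supplied the geometries and energies.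

The forecaster read C2-N3 as an amide bond with partial double character and, seeing C1 and C6 as equivalent ring carbons, took the two ends to be almost equal in energy. The barrier, the forecaster reasoned, came mainly from losing the donation of the N3 lone pair into the carbonyl, and the gas phase offered no polar medium to favour the charge-separated ground state. The ring on C2 was judged to lower the cost by competing for the carbonyl in a way that survived at the saddle, though its electron-poor character made C2 hungrier for donation and pushed the other way. The methyl on C4 seemed to turn the carbonyl out of the ring plane and crowd the piperazine methylenes, which loosened the start and trimmed the barrier a little. The naphthyl group and the distal methylated nitrogen were set aside as minor. At the saddle, the forecaster pictured N3 going pyramidal and the bond stretching as its double character went.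

Now the calculation. The potential was fitted to ωB97M-V/def2-TZVPD. Energies first. Counting starts at the starting minimum, with gas-phase electronic energy, where nothing else is named. The turn takes a climb of 12.1 kcal/mol in electronic energy to the saddle point. The path began from one initial conformer. Adding heat and entropy terms gives 12.1 kcal/mol as the free energy of activation at 298 K (low modes after Grimme). The guess for the barrier in electronic energy, 14.5 kcal/mol, lay 2.4 kcal/mol too high. End minus start is 0.2 kcal/mol in electronic energy, too little to call one the lower. In free energy at 298 K the end lies at 0.0 kcal/mol against the start.

Follow the ring carbons next. C1 and C6 trade places: C1 is on the side of O7 in the form it leaves, C6 in the form it reaches. C1 and C6 are alike in the drawing, so any gap between the ends comes from the shape of the rest. At the saddle point the torsion O7-C2-N3-C1 comes to 64°; it is about 0° in the form it leaves and about 150° in the form it reaches. The torsion O7-C2-N3-C6 is about -155° in the form it leaves, -64° at the saddle point and about 0° in the form it reaches. At the transition state C1 and C6 straddle the carbonyl plane and lean toward O7.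

Then read the atoms around the axis. At the transition state C2-N3 measures 1.44 Å; it is 1.37 Å in the form it leaves and 1.37 Å in the form it reaches. The guess for the axis at the saddle point, 1.45 Å, was 0.01 Å too long. The sum of the three bond angles at N3 reads about 335° in the transition structure, against 355° in the form it leaves and 355° in the form it reaches. At the saddle point C2-O7 comes to 1.21 Å; it is 1.22 Å in the form it leaves and 1.22 Å in the form it reaches. At the transition state C2-C5 comes to 1.46 Å; it is 1.49 Å in the form it leaves and 1.49 Å in the form it reaches. A turn about C5-C2 comes with the motion. The departure from flat about C5-C2 reads about 0° at the saddle point, against about 45° in the form it leaves and about 40° in the form it reaches. One last word on the route. Just one of the two ways over the top was followed.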